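Start with what the drawing shows, and trust nothing beyond it: the step as drawn is `C/[N:3]=[C:2](\C)[O:5][c:1]1cccc(F)c1>>C[N:3]([C:2](C)=[O:5])[c:1]1cccc(F)c1`. C1 is a ring carbon of an arene that carries one fluorine, meta to C1. Outside the ring, C1 is bonded to O5. O5 is joined to C2, C2 bears a methyl group and a double bond to N3, and N3 bears a methyl group of its own. As drawn, from left to right, this step is a Chapman rearrangement. As drawn, the aryl ring leaves O5 for N3: C1-N3 forms and C1-O5 breaks. O5-C2 rises to a double bond, and C2-N3 drops to a single bond. C2 keeps its methyl group, N3 keeps its own, and the fluorine stays on the ring.

What should such a move cost? The forecaster pictured the lone pair of N3 attacking C1. It reasoned that the arene would have to accept electron density at C1 for a time. The forecaster judged the barrier from that burden and from the tight arrangement of N3, C2, O5 and C1. The forecaster concluded that C1-N3 would form before C1-O5 would break. It expected an addition-like phase and then a departure phase through one transition state, a path in two stages. The transition state should lie roughly midway, with both bond changes partly advanced.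

Those are claims to be tested. What follows is electronic energy at B3LYP-D3(BJ)/def2-SVP in the gas phase wherever nothing else is named, with each barrier counted from the minimum at the reactant end of the path. By bond order is meant the Wiberg bond order in the IAO basis.

Where on the way does the saddle point sit? The transition state comes at 42% of the stretch of the path in which the bonds change. The blind forecast that the transition state would be central holds: judged by how far the bond changes have come at the transition state, 45% on average (under 40% early, over 60% late), the transition state is central; the per cent of the stretch says where it lies on the way, which is another measure.

Which of C1-N3 and C1-O5 moves first? C1-N3 reaches half of its change at 42% of the stretch of the path in which the bonds change, and C1-O5 reaches half of its change at 48% of that stretch. The blind forecast that C1-N3 would change before C1-O5 along the path has the numbers leaning in its favour: they put C1-N3 ahead, though not by enough on every measure for a firm call.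

And is there one movement along the path, or two? The forecast that the path would run in two stages does not hold: along the path the bonds change in one stage.

Further on, how long are C1-N3 and C1-O5? At 51% of the stretch of the path in which the bonds change the electronic energy at B3LYP-D3(BJ)/def2-SVP in the gas phase is 37.2 kcal/mol above the minimum at the reactant end of the path, with C1-N3 at 1.73 Å (bond order 0.67), C1-O5 at 1.78 Å (0.43).

And C1-O5 towards the close of the stretch: does anything of it remain? At 96% of that stretch the energy is -3.0 kcal/mol, with C1-N3 at 1.46 Å (bond order 0.96), C1-O5 at 2.30 Å (0.03). The point at 96% of that stretch is not the path's end: its energy stands 16.0 kcal/mol above the minimum at the product end of the path. The whole step carries a reaction energy in electronic energy between the minima at the two ends of the path at B3LYP-D3(BJ)/def2-SVP in the gas phase that comes to -19.0 kcal/mol.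

How high is the climb? The calculation gives a barrier in electronic energy above the minimum at the reactant end of the path at ωB97M-V/def2-TZVP//B3LYP-D3(BJ)/def2-SVP in the gas phase that comes to 39.7 kcal/mol. Beside it stands a barrier in electronic energy above the minimum at the reactant end of the path at B3LYP-D3(BJ)/def2-SVP in the gas phase that comes to 39.6 kcal/mol. The blind forecast of 40.0 kcal/mol for the barrier in electronic energy above the minimum at the reactant end of the path at B3LYP-D3(BJ)/def2-SVP in the gas phase lies 0.4 kcal/mol over the calculated value and counts as a hit.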